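What sits on the atoms that react? The step is drawn as `c1coc([C:2]2=[CH:5][CH2:6][S:4][CH:1]=[CH:9]2)n1>>c1coc(/[C:2](=[CH:9]/[CH:1]=[S:4])[CH:5]=[CH2:6])n1`. An oxazole ring hangs on C2, and C2 carries a double bond to C5. C6 is a methylene group bonded to C5 and to the sulfur atom S4. S4 is also bonded to C1, and C1 carries a double bond to C9, which is bonded back to C2. The ring of the reactant has six members.

As drawn, from left to right, this step is a six-electron ring opening of a 2H-thiopyran, in which the bond from sulfur to the saturated ring carbon breaks, to an open-chain thiocarbonyl compound with a cis middle double bond.

Which bonds change? S4-C6 breaks. S4-C1 rises to a double bond, C6-C5 rises to a double bond and C2-C9 rises to a double bond. C5-C2 drops to a single bond and C9-C1 drops to a single bond.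

What should this cost? The forecaster reasoned that a carbon-sulfur single bond would be traded for a weak thiocarbonyl pi bond. It expected the open chain to sit clearly above the closed ring. It thought that conjugation in the open chain and the oxazole group would pay back only part of that loss. The forecaster argued that the barrier would lie above the reaction energy by the cost of stretching S4-C6 and shifting the pi bonds.

How high is the barrier, then? What follows is electronic energy at ωB97M-V/def2-TZVP on geometries from B3LYP-D3(BJ)/def2-SVP in the gas phase, with each barrier counted from the reactant at its lowest located minimum, wherever nothing else is named. The calculation arrives at a 32.4 kcal/mol barrier above the reactant at its lowest located minimum, in electronic energy at ωB97M-V/def2-TZVP//B3LYP-D3(BJ)/def2-SVP in the gas phase. The blind forecast of 33.0 kcal/mol for the barrier in electronic energy above the reactant at its lowest located minimum at ωB97M-V/def2-TZVP//B3LYP-D3(BJ)/def2-SVP in the gas phase lies 0.6 kcal/mol over the calculated value and counts as a hit.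

From where can the count begin? It can also begin on the path itself, and there the opening shows a 32.4 kcal/mol barrier above the minimum at the reactant end of the path, in electronic energy at ωB97M-V/def2-TZVP//B3LYP-D3(BJ)/def2-SVP in the gas phase.

What do other levels make of the same geometries? The barrier in electronic energy above the reactant at its lowest located minimum in the gas phase, always with the saddle point and the minima on both sides as optimised at B3LYP-D3(BJ)/def2-SVP, comes to 23.9 kcal/mol at B3LYP-D3(BJ)/def2-SVP, 23.4 kcal/mol at B3LYP/6-31G(d), 31.1 kcal/mol at M06-2X/def2-TZVP, 28.4 kcal/mol at PBE0-D3(BJ)/def2-SVP and 32.4 kcal/mol at ωB97M-V/def2-TZVP. Taking the geometry's own level as the reference, from B3LYP-D3(BJ)/def2-SVP to B3LYP/6-31G(d)//B3LYP-D3(BJ)/def2-SVP the barrier, counted from the reactant at its lowest located minimum, moves by 0.5 kcal/mol: the two values count as about the same; both barriers are in electronic energy in the gas phase. From B3LYP-D3(BJ)/def2-SVP to PBE0-D3(BJ)/def2-SVP//B3LYP-D3(BJ)/def2-SVP the barrier, counted from the reactant at its lowest located minimum, rises by 4.5 kcal/mol; both barriers are in electronic energy in the gas phase. From B3LYP-D3(BJ)/def2-SVP to M06-2X/def2-TZVP//B3LYP-D3(BJ)/def2-SVP the barrier, counted from the reactant at its lowest located minimum, rises by 7.2 kcal/mol; both barriers are in electronic energy in the gas phase.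

What does a continuum medium do to the barrier? Going from the gas phase to a conductor-like polarizable continuum model of acetonitrile at B3LYP-D3(BJ)/def2-SVP, in electronic energy, moves the barrier, counted from the reactant at its lowest located minimum, by 0.1 kcal/mol: the two values count as about the same. Going from the gas phase to the SMD (solvation model based on density) continuum model of acetonitrile at B3LYP-D3(BJ)/def2-SVP, in electronic energy, moves the barrier, counted from the reactant at its lowest located minimum, by 0.2 kcal/mol: the two values count as about the same. Going from the gas phase to a conductor-like polarizable continuum model of toluene at B3LYP-D3(BJ)/def2-SVP, in electronic energy, moves the barrier, counted from the reactant at its lowest located minimum, by 0.1 kcal/mol: the two values count as about the same. Going from the gas phase to the SMD (solvation model based on density) continuum model of toluene at B3LYP-D3(BJ)/def2-SVP, in electronic energy, moves the barrier, counted from the reactant at its lowest located minimum, by 0.1 kcal/mol: the two values count as about the same.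

Where does the step lead? The path ends with a reaction energy that comes to 28.5 kcal/mol between the minima at the two ends of the path, in electronic energy at ωB97M-V/def2-TZVP//B3LYP-D3(BJ)/def2-SVP in the gas phase. The opening also carries a reaction energy that comes to 21.7 kcal/mol between the minima at the two ends of the path, in electronic energy at B3LYP-D3(BJ)/def2-SVP in the gas phase. The open chain shows a reaction energy that comes to 22.1 kcal/mol between the reactant and the product, each at its lowest located minimum, in electronic energy at ωB97M-V/def2-TZVP//B3LYP-D3(BJ)/def2-SVP in the gas phase. The blind forecast of 12.0 kcal/mol for the reaction energy in electronic energy between the reactant and the product, each at its lowest located minimum at ωB97M-V/def2-TZVP//B3LYP-D3(BJ)/def2-SVP in the gas phase lies 10.1 kcal/mol under the calculated value.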